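Look first at what the forecaster had in front of it: the structures, the bonds that change, the level, the medium. It had no number from the calculation, and that is the whole point of today's case. So you should see what it saw. Here is the step as drawn: `Cl[C:7]#[N+:1][O-:2].COC(=O)[C:6]1=[CH:8]CCCC1=O>>COC(=O)[C@:6]12C(=O)CCC[C@H:8]1[C:7](Cl)=[N:1][O:2]2`.

The step drawn here, read from left to right, is a 1,3-dipolar cycloaddition of a nitrile oxide to an alkene.

Partner A is `[O-:2][N+:1]#[C:7]Cl`, which bears N1, O2 and C7, and partner B is `COC(=O)[C:6]1=[CH:8]CCCC1=O`, which bears C6 and C8.

Read the drawing with me. Partner A has a chlorine on C7, and C7 is triple-bonded to N1, which carries O2. N1 bears a formal positive charge and O2 a formal negative one. Partner B is a six-membered ring. In it, C6 carries the ester group and stands next to the ring ketone, while C8 is the end of the ring double bond that bears a hydrogen. Two bonds must form, C7-C8 and O2-C6, and the product holds a new five-membered ring of C6, C8, C7, N1 and O2.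

What would you reason from that alone? The forecaster reasoned that the ester group and the ring ketone on C6 would make C8 the electron-poor end of the alkene. It mistook C7 for the electron-rich terminus of the dipole, which in a nitrile oxide is the oxygen, and expected the carbon-carbon contact to dominate. C7-C8 should then be the shorter forming bond at the transition state. O2-C6 should stay the longer one, since O2 would have to reach a fully substituted carbon flanked by two carbonyl groups. The forecaster argued that the chlorine on C7 would make the dipole more reactive toward electron-poor partners but would also weaken C7 as the supposed nucleophile. The s-cis arrangement of the ester carbonyl should add some repulsion with the incoming oxygen and cost some conjugation. The forecaster reasoned that two strong sigma bonds would replace pi bonds in a strongly exothermic step. The transition state should therefore look like the reactants, with both forming bonds still long, and it would count as early. The forecaster concluded with one figure for the barrier above the complex of the partners and one length for each forming bond.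

Now to the calculation. The saddle point it locates has a single imaginary frequency of 353i cm-1, and the path has a single stage. Watch the atoms move through that vibration: C7-C8 makes up 73% of the stretching of the two forming bonds in the imaginary mode, and O2-C6 makes up 27% of the stretching of the two forming bonds in the imaginary mode.

What do the two new bonds measure once the ring stands? The ring ends with C7-C8 measuring 1.51 Å at the product end of the path and O2-C6 measuring 1.45 Å. And at the saddle point? For the carbon-carbon contact you find C7-C8 measuring 2.17 Å at the transition state. The forecast of 2.20 Å for C7-C8 turned out 0.03 Å too long, which counts as a hit. Turn to the oxygen end, and the optimised structure has O2-C6 measuring 2.48 Å. The forecast of 2.50 Å for O2-C6 turned out 0.02 Å too long, which counts as a hit.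

Lengths tell you part of the story, and bond orders tell you the rest. A word on definitions: charges are IAO charges and bond orders are Wiberg bond orders in the IAO basis, at B3LYP-D3(BJ)/def2-SVP. The two forming bonds show a C7-C8 bond order of 0.29 at the transition state and an O2-C6 bond order of 0.14. The bonds already in place show a C7-N1 bond order of 2.04, a C8-C6 bond order of 1.52 and an O2-N1 bond order of 1.45.

How far has the step come? C7-C8 has covered 30% of the way to its product bond order, and O2-C6 has covered 16% of the way to its product bond order. The two forming bonds have made 23% of their change in bond order on average, with a synchronicity of 0.69 at the transition state. The blind forecast that the transition state would be early holds: the transition state is early.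

Now the energies: unless the sentence names something else, read every energy as electronic energy at ωB97M-V/def2-TZVP on geometries from B3LYP-D3(BJ)/def2-SVP in the gas phase and every barrier as measured from the complex of the two partners. What does it cost to bend each partner into its saddle-point shape? The electronic distortion energy of partner B at B3LYP-D3(BJ)/def2-SVP in the gas phase, 4.4 kcal/mol, is smaller than that of partner A, 12.6 kcal/mol. Beside those costs stands an electronic interaction energy of -15.8 kcal/mol between the two distorted partners at the transition state at B3LYP-D3(BJ)/def2-SVP in the gas phase. The path as a whole comes with a reaction energy that comes to -49.8 kcal/mol in electronic energy between the minima at the two ends of the path at ωB97M-V/def2-TZVP//B3LYP-D3(BJ)/def2-SVP in the gas phase.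

And how high is the climb itself? The barrier in electronic energy above the complex of the two partners in the gas phase, always with the saddle point and the minima on both sides as optimised at B3LYP-D3(BJ)/def2-SVP, comes to 9.3 kcal/mol at B3LYP-D3(BJ)/def2-SVP, 12.9 kcal/mol at M06-2X/6-31G(d), 13.1 kcal/mol at ωB97X-D/def2-SVP, 15.0 kcal/mol at ωB97X-D/def2-TZVP and 13.6 kcal/mol at ωB97M-V/def2-TZVP. The blind forecast of 14.5 kcal/mol for the barrier in electronic energy above the complex of the two partners at ωB97M-V/def2-TZVP//B3LYP-D3(BJ)/def2-SVP in the gas phase turned out 0.9 kcal/mol too high, which counts as a hit.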